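The forecaster had the drawn structures, the list of bonds that change, and the method and medium to be used. It had no geometry, no energy and no bond order from any calculation. The reactant is `CC[N+:2]([O-:8])([NH:6]C)[CH3:5]`. N2 carries a formal positive charge and four neighbours: an ethyl group, the methyl carbon C5, the negatively charged oxygen O8 and the nitrogen N6. N6 in turn bears a hydrogen and a methyl group of its own. The products are `C[NH:6][CH3:5]` and `CC[N:2]=[O:8]`. Setting the two sides next to each other, C5-N6 forms, N2-C5 breaks and N2-N6 breaks. The methyl group that sat on N2 in the reactant sits on N6 in the amine, and N2 keeps only its ethyl group and O8. The three atoms N2, C5 and N6 make up a ring of three at the transition state.

The forecaster reasoned that N6 would act as the nucleophile at C5 and that N2 would be the leaving group. It reasoned that these two nitrogens are bonded to each other, so the displacement at C5 could only happen from the front, in a tight triangle. To the forecaster such a displacement should be costly, and it expected a high barrier on that ground. The forecaster pictured the methyl carbon bridging the two nitrogens in a triangle of symmetric look. It therefore expected both carbon-nitrogen distances to be long and close to one another, with the forming bond the slightly longer one. The forecaster judged that the demands of the geometry and the shifting of charge should put the transition state in the middle between reactant and products.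

Now the geometry of the saddle point. The calculation gives lengths of 2.06 Å for C5-N6 and 2.05 Å for N2-C5 and 1.82 Å for N2-N6 at the transition state. On the two contacts of the methyl carbon: C5-N6 at the transition state, 2.06 Å, and N2-C5, 2.05 Å, are about the same.

How much bonding sits in that triangle is a question for bond orders. A word on what they mean here: the bond orders are of Wiberg's kind, in the IAO basis and the charges are IAO charges, at B3LYP-D3(BJ)/def2-SVP on the data set's geometries. The calculation gives C5-N6 with a bond order of 0.41 at the transition state and N2-C5 with a bond order of 0.39. The link between the two nitrogens appears as N2-N6 with a bond order of 0.66, and the link to oxygen as N2-O8 with a bond order of 1.43. On the two bonds that N2 gives up: the bond order of N2-C5 at the transition state, 0.39, is smaller than that of N2-N6, 0.66. Measured as shares of each bond's own change: C5-N6 stands at 39% of its change in bond order at the transition state, and N2-C5 stands at 58% of its change in bond order. For the third bond, N2-N6 stands at 25% of its change in bond order. Over the set, on average the three forming and breaking bonds stand at 40% of their change in bond order. The calculation also gives a synchronicity of 0.79 at the transition state. The charges in the triangle come out as a charge of 0.15 e on N2 at the transition state, a charge of -0.25 e on C5 and a charge of -0.37 e on N6.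

Next the energies, and for them a convention is needed: the level is B3LYP-D3/TZVP in the gas phase and the energies are given in electronic energy, unless something else is named; a barrier is counted from the reactant as the data set optimised it on its own. Bond orders and charges are ours, at B3LYP-D3(BJ)/def2-SVP on the geometries of the RGD1 data set; the energies are that set's own, at B3LYP-D3/TZVP; the set assigned the saddle point to this reaction with a trained classifier, and it reports no path followed from it at a DFT level. For the climb the calculation gives a barrier of 71.6 kcal/mol in electronic energy at B3LYP-D3/TZVP in the gas phase (above the reactant as the data set optimised it on its own). Between the two sides it gives a reaction energy in electronic energy at B3LYP-D3/TZVP in the gas phase (between the molecules of the two sides, each as the data set optimised it on its own) that comes to -4.5 kcal/mol. For the way back, amine plus nitroso compound, it gives a reverse barrier in electronic energy at B3LYP-D3/TZVP in the gas phase (above the separate products, each as the data set optimised it on its own) that comes to 76.1 kcal/mol.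

That leaves the forecast to be checked item by item. On the new bond to the methyl carbon: the blind forecast of 2.05 Å for C5-N6 at the transition state came out 0.01 Å too short, which counts as a hit. On the bond that the methyl carbon gives up: the forecast of 1.98 Å for N2-C5 came out 0.07 Å too short, which counts as a hit. On where the saddle point stands between the two sides: the blind forecast that the transition state would be central holds: the saddle point is central. On the height of the climb: the blind forecast of 46.0 kcal/mol for the barrier in electronic energy at B3LYP-D3/TZVP in the gas phase (above the reactant as the data set optimised it on its own) came out 25.6 kcal/mol too low.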